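`CC[C@H:9]([NH:7]C=O)[CH3:5]`

The bonds at stake, C5-H9 to be made, C9-H9 and C9-C5 to be broken, stand in the reaction `CC[C@H:9]([NH:7]C=O)[CH3:5]>>CC[C-:9]=[NH+:7]C=O.[CH4:5]`. This step is classed by the bonds that change in it: a carbon-hydrogen bond forms, a carbon-carbon bond breaks, a carbon-hydrogen bond breaks and a carbon-nitrogen single bond becomes a double bond; the other members are steps that start from one molecule, taken from two public data sets and computed anew, that share this pattern. In the steps of one class the same bonds change and the same ones share an atom; the members have at most 10 non-hydrogen atoms. The reactant is a secondary formamide whose nitrogen, N7, bears one hydrogen, a formyl group and a branched four-carbon chain attached through C9. C9 is a stereocentre, and its four substituents are H9, the methyl carbon C5, N7 and an ethyl group. Both bonds that break start from this one carbon, and the bond that forms joins the two atoms it gives up: H9 and C5 depart as methane, a separate molecule. The step therefore starts from one molecule and ends in two. C9-N7 rises to a double bond in the other product, where C9 bears the ethyl group and a formal negative charge, and N7 bears a formal positive charge beside its hydrogen and formyl group. C9 is no longer a stereocentre there. At the saddle point, three of the four named atoms form a ring, and the other labelled atom lies outside it. Counted from the minimum at the reactant end of the path: electronic energies, gas phase, geometries from B3LYP-D3(BJ)/def2-SVP throughout. 85.4 kcal/mol at B3LYP-D3(BJ)/def2-SVP, 89.3 kcal/mol at ωB97M-V/def2-TZVP: this step's barrier moves by +3.9 kcal/mol between the two. Its class, 94 steps computed alike, has a median of +5.3 kcal/mol for that change, with eight of ten from +0.8 kcal/mol to +9.3 kcal/mol: this step lies inside that span. An estimate for a next step of the class computed alike: its barrier at B3LYP-D3(BJ)/def2-SVP and the class's median on top, 4.5 kcal/mol either way, for the barrier at ωB97M-V/def2-TZVP; eight of ten or more of the counted steps bear that out. This step's own barriers, 85.4 kcal/mol at B3LYP-D3(BJ)/def2-SVP and 89.3 kcal/mol at ωB97M-V/def2-TZVP, differ by 3.9 kcal/mol; the class's median added gives a sum of 90.7 kcal/mol, 1.4 kcal/mol away: within the allowance. This step is one of the 94 steps counted.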